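What did the forecaster have to go on? It had the two drawn structures, the list of bonds that change, and the name of the method and the medium. It had no energy, no distance and no bond order from any calculation.

What do the structures themselves say? The reactant is `C/[CH:1]=[C:7](\N)[NH:4][C:2](=O)O` and the product is `[H]/[N:4]=[C:7](\N)[C@@H:1](C)[C:2](=O)O`. In the reactant the carboxyl carbon C2 is bonded to N4, N4 is bonded to C7, and C7 carries an amino group and a double bond to C1. In the product C2 is bonded to C1. Between the two pictures N4-C2 breaks and C2-C1 forms. C7-C1 drops to a single bond, and N4-C7 rises to a double bond. The four reacting atoms C1, C7, N4 and C2 make up a ring of four atoms at the saddle point.

How high did the forecaster think the barrier would be? The forecaster reasoned that a shift of a carbon atom over a unit of three atoms should be intrinsically difficult. It reasoned that C2 would have to hold on to both N4 and C1 in a four-membered ring, and that C2 could not overlap well with both partners. The forecaster thought that the amino group on C7 would push electron density toward C1, and that the carboxyl group might take up some negative charge. This push and pull was expected to ease the step compared with a bare hydrocarbon shift. The forecaster reasoned that the four-centred geometry and the lost conjugation between N4 and the carboxyl group would still be costly, so it expected a high barrier.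

What did it think the saddle point would look like? The forecaster argued that the bond made and the bond broken are both bonds to the same carbon and should be of like strength. A roughly symmetric picture was therefore expected, with both bonds to C2 stretched and C2-C1 expected to be the longer of the two. The forecaster concluded that the transition state would be central.

What does the calculation give for the geometry? The saddle point shows 1.98 Å for C2-C1 and 1.58 Å for N4-C2 at the transition state.

How far has each bond changed there? A word on the scheme is needed: the charges are IAO charges and the bond orders are of Wiberg's kind, in the IAO basis, at B3LYP-D3(BJ)/def2-SVP on the data set's geometries. At the saddle point the calculation gives a bond order of 0.48 for C2-C1 at the transition state and a bond order of 0.74 for N4-C2. On the shares of change: C2-C1 has made 49% of its change in bond order, and N4-C2 has made 35% of its change in bond order. For the pair as a whole, on average the two forming and breaking bonds stand at 42% of their change in bond order.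

From where are the energies counted? In this text barriers are counted from the reactant as the data set optimised it on its own; unless something else is named they are given in electronic energy, in the gas phase, at B3LYP-D3/TZVP. The energies are the RGD1 data set's own, at B3LYP-D3/TZVP; the set assigned the saddle point to this reaction with a trained classifier and reports no path followed from it at a DFT level; bond orders and charges are ours, at B3LYP-D3(BJ)/def2-SVP on the data set's geometries.

How high is the climb? The calculation gives a barrier of 53.9 kcal/mol in electronic energy at B3LYP-D3/TZVP in the gas phase (above the reactant as the data set optimised it on its own).

How do the two sides compare? The calculation gives a reaction energy of -2.2 kcal/mol in electronic energy at B3LYP-D3/TZVP in the gas phase (between the molecules of the two sides, each as the data set optimised it on its own). For the back reaction it gives a 56.0 kcal/mol reverse barrier in electronic energy at B3LYP-D3/TZVP in the gas phase (above the product as the data set optimised it on its own).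

What became of the guess on the barrier? Here the blind forecast of 45.0 kcal/mol for the barrier in electronic energy at B3LYP-D3/TZVP in the gas phase (above the reactant as the data set optimised it on its own) came out 8.9 kcal/mol too low.

And the forming bond? For this distance, the blind forecast of 2.15 Å for C2-C1 at the transition state came out 0.17 Å too long.

And the breaking bond? For this one, the forecast of 1.95 Å for N4-C2 came out 0.37 Å too long.

And the place of the transition state between the two sides? On that point, the blind forecast that the transition state would be central holds: the transition state is central.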